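Which bonds change in the step `c1[nH]cnc1[C@@H]1C[C@@H]1CNC(c1ccc(-[c:5]2[n:4][n:3][c:2](C)[n:7][n:10]2)cc1)=O.C1[CH:9]=[CH:11]C1>>[C@H:11]12[C@@:2]3([N:3]=[N:4][C@@:5]([C@@H:9]2CC1)(c1ccc(C(NC[C@@H]2[C@H](c4nc[nH]c4)C2)=O)cc1)[N:10]=[N:7]3)C`, and what does the step cost in energy?

In the substrate, C2 carries a methyl group and C5 carries a benzene ring with an amide side chain at its para position. That side chain holds a cyclopropane ring and an imidazole ring. C2 lies between N3 and N7, and C5 lies between N4 and N10. In the cyclobutene, C9 and C11 are joined by the double bond, and each carries one hydrogen and a methylene group of the ring.

As drawn, the step is a cycloaddition of an alkene to a tetrazine, as far as the bicycle that still holds nitrogen.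

The new bonds are C5-C9 and C2-C11. C5 and C2 each take one carbon of the cyclobutene. C9-C11 turns into a single bond. C2-N3, C2-N7, N4-C5 and C5-N10 drop to single bonds, and N3-N4 and N10-N7 rise to double bonds. In the product, C2 keeps its methyl group and C5 keeps its benzene ring. Both energies and geometries were produced by a neural network potential named OrbMol v2. The potential was fitted to ωB97M-V with def2-TZVPD. A small network taught on related steps at the potential's target DFT level corrected both geometries and energies.

C2 and C5 carry different groups: are the new bonds equally long at the transition state? C2-C11 at the saddle, 2.13 Å, is shorter than C5-C9, 2.17 Å. GFN2-xTB yielded both the charges and the Wiberg bond orders. How far has each new bond formed there? The saddle point shows a C5-C9 bond order of 0.28 at the saddle and a C2-C11 bond order of 0.30. And the double bond of the cyclobutene? The transition state has a C9-C11 bond order of 1.52.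

What of the bonds in the substrate's ring? Around C5 the saddle point has an N4-C5 bond order of 1.24 and a C5-N10 bond order of 1.23. Around C2 it has a C2-N3 bond order of 1.23 and a C2-N7 bond order of 1.23. The two bonds between nitrogens show an N3-N4 bond order of 1.53 and an N10-N7 bond order of 1.54.

Which partner gives up charge? The cyclobutene has given up electron density at the transition state, and the substrate has taken up electron density at the saddle point.

Now the energies. Values are gas-phase electronic energy, measured from the two partners' complex. What is the barrier? The calculation returns a 14.1 kcal/mol barrier. And where does the step end? Computed for the whole step is a -24.3 kcal/mol reaction energy, between the two end minima. The barrier starts from one conformer and arrangement of the partners, and a lower one may exist.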